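`C[N-:5][N+:1]#[C:2]C(F)(F)F.N#CC[CH:4]=[CH2:8]`

In which ring of atoms do the bonds change when these two molecules combine?

The ring runs through N5, N1, C2, C4 and C8, and the reaction as drawn lays those labels out: `C[N-:5][N+:1]#[C:2]C(F)(F)F.N#CC[CH:4]=[CH2:8]>>C[N:5]1[N:1]=[C:2](C(F)(F)F)[C@H:4](CC#N)[CH2:8]1`. The step drawn here, read from left to right, is a 1,3-dipolar cycloaddition of a nitrile imine to an alkene.

Take the left side. The first molecule, `C[N-:5][N+:1]#[C:2]C(F)(F)F`, is the nitrile imine: a chain of N5, N1 and C2 in which N5 carries the formal negative charge and a methyl group, N1 carries the formal positive charge, and C2 carries a trifluoromethyl group at the end of a triple bond to N1. The second molecule, `N#CC[CH:4]=[CH2:8]`, is the alkene: C4 and C8 share the double bond, C8 is a methylene end, and C4 bears one hydrogen and a cyanomethyl group.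

The right side is one molecule, `C[N:5]1[N:1]=[C:2](C(F)(F)F)[C@H:4](CC#N)[CH2:8]1`, a neutral five-membered ring. Two bonds are new there: C2-C4 forms between the carbon bearing the trifluoromethyl group and the substituted alkene carbon, and N5-C8 forms between the methylated nitrogen and the methylene end. C4-C8 drops to a single bond. C2-N1, triple on the left, stands as a double bond on the right. The formal charges on N5 and N1 are gone. C4 is a stereocentre in the product, drawn as one configuration.

Throughout this class two molecules become one; the two reaction energies told here are taken between the separate, relaxed molecules of the two sides, as the product side's energy less the reactant side's; energies, geometries and harmonic frequencies alike come from B3LYP-D3(BJ)/def2-SVP, gas phase; free energies are for ideal gases at 298.15 K, each species at 1 atm. This step has an electronic reaction energy of -71.2 kcal/mol; in free energy it stands at -50.7 kcal/mol: a correction of +20.5 kcal/mol. The entropy term alone comes to +16.8 kcal/mol: the product is one molecule where two moved and turned freely, and that motion is now vibration; beside the entropy term stands +3.7 kcal/mol of zero-point energy and thermal enthalpy. Over all 22,021 computed steps in which two molecules become one, whatever their class, none larger than 28 non-hydrogen atoms, the middle one of the corrections is +18.1 kcal/mol; four in five stay between +16.1 kcal/mol and +19.7 kcal/mol; where no class is known, add 18.1 kcal/mol to the electronic reaction energy and keep a margin of 2.0 kcal/mol. The margin is too narrow for some kinds of joining, though, whose correction is only about 15 kcal/mol. In this one class 324 steps are counted: median correction +19.0 kcal/mol, four fifths of them between +18.1 kcal/mol and +20.4 kcal/mol; this step's own correction lies over that range. For a further step of the class: add 19.0 kcal/mol to its electronic reaction energy to obtain the one in free energy; margin 1.4 kcal/mol, as far as that range reaches from the median; it is the correction's spread that the margin measures: how accurate the reaction energy is at this level is another matter. On this step, by the count of molecules alone, -71.2 kcal/mol plus 18.1 kcal/mol gives -53.1 kcal/mol, 2.4 kcal/mol from the computed -50.7 kcal/mol: outside the count's margin of 2.0 kcal/mol. The class's rule yields -71.2 kcal/mol plus 19.0 kcal/mol, that is -52.2 kcal/mol, and leaves 1.5 kcal/mol to the computed -50.7 kcal/mol: outside the class's margin of 1.4 kcal/mol; on this step the class's rule is the closer of the two.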